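What becomes of tert-butyl azide and this methylcyclopropene when they react, atom by atom?

Look at the reacting atoms as drawn in `CC(C)(C)[N:9]=[N+:8]=[N-:6].C[C:7]1=[CH:1]C1>>CC(C)(C)[N:9]1[N:8]=[N:6][C@@H:1]2C[C@:7]12C`. The azide, `CC(C)(C)[N:9]=[N+:8]=[N-:6]`, is a chain of three nitrogens: N9 carries the tert-butyl group, N8 stands in the middle with a formal positive charge, and N6 is the bare end with a formal negative charge. In the other reactant, `C[C:7]1=[CH:1]C1`, C7 carries a methyl group and C1 carries one hydrogen. A methylene carbon bridges C7 and C1, closing a three-membered ring. As drawn, from left to right, this step is a 1,3-dipolar cycloaddition of an azide to an alkene.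

The product side is a single molecule, `CC(C)(C)[N:9]1[N:8]=[N:6][C@@H:1]2C[C@:7]12C`. Two bonds form: N9-C7 and N6-C1. C7-C1 drops to a single bond, and N9-N8 drops to a single bond as well. The new five-membered ring runs N9, N8, N6, C1, C7, three nitrogens and two carbons, and it shares C7-C1 with the three-membered ring. C7 now has four neighbours: N9, C1, the methyl carbon and the methylene carbon. The formal charges on N8 and N6 are gone.

The geometries come from B3LYP-D3(BJ)/def2-SVP and stay the same at both levels; by reaction energy is meant the difference between the separate, relaxed molecules of the two sides; the comparison is of electronic energies in the gas phase. The reaction energy of this step is -39.6 kcal/mol at B3LYP/def2-SVP, -48.1 kcal/mol at B3LYP-D3(BJ)/def2-SVP; the shift is -8.5 kcal/mol. Among the 636 steps counted for this class, the shift has its median at -7.5 kcal/mol; -9.2 kcal/mol to -6.0 kcal/mol holds eight of ten; this step, one of those counted, lies inside that span. As to a further step of the class, take 7.5 kcal/mol off the value at B3LYP/def2-SVP, and the result estimates its reaction energy at B3LYP-D3(BJ)/def2-SVP, with a margin of 1.7 kcal/mol (how far the span above reaches from its median); it is the shift's spread that the margin measures: how near either level comes to the true value is another matter. Worked on this step, -39.6 kcal/mol less 7.5 kcal/mol makes -47.1 kcal/mol; at B3LYP-D3(BJ)/def2-SVP the calculation gives -48.1 kcal/mol; 1.0 kcal/mol apart, inside the margin.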